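A: The forecaster had the structures, the bonds that change, the level and the medium in front of it, and it had no number of the calculation. The step as drawn is `CC(C)[C:5](=[CH2:9])[CH2:6][S@@:7](C)=[O:4]>>CC(C)[C:5]([CH2:9][O:4][S:7]C)=[CH2:6]`.

B: What can anyone read off that drawing?

A: As drawn, from left to right, this step is a [2,3]-sigmatropic rearrangement of an allylic sulfoxide or selenoxide (the Mislow-Evans type). S7 carries a methyl group and O4, and it sits on the methylene carbon C6. C6 is joined to C5, which bears the isopropyl group and a double bond to C9.

B: Which bonds change?

A: C9-O4 forms and C6-S7 breaks. C5-C6 rises to a double bond, C9-C5 drops to a single bond, and S7-O4 drops to a single bond. The atoms C5, C6, S7, O4 and C9 form the ring of five atoms at the transition state.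

B: What did the forecaster build on that?

A: The forecaster pictured the electrons moving around a ring. It reasoned that the barrier would depend mainly on how far the alkene must twist and how far the carbon-sulfur bond must stretch before the new carbon-oxygen bond gives anything back.

B: And the position of the transition state along the path?

A: The forecaster judged the reactant to be the more stable side, so the step should run uphill. It concluded that the transition state should lie closer to the product. It expected the carbon-sulfur bond to be stretched beyond a normal single bond, and it expected the carbon-oxygen bond to be advanced too. The forecaster concluded with a value for the barrier, a distance for each of those two bonds and a late transition state.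

B: Now the calculation. Where do the two ends of the step lie?

A: Unless something else is named, an energy here is an enthalpy at ωB97M-V/def2-TZVP on geometries from B3LYP-D3(BJ)/def2-SVP in the gas phase, and a barrier is counted from the reactant at its lowest located minimum. The ends of the path stand apart by a reaction energy of 2.0 kcal/mol in enthalpy between the separate, relaxed molecules of the two sides at ωB97M-V/def2-TZVP//B3LYP-D3(BJ)/def2-SVP in the gas phase.

B: Which way does a continuum medium push the barrier?

A: Going from the gas phase to the SMD (solvation model based on density) continuum model of acetonitrile at B3LYP-D3(BJ)/def2-SVP, in electronic energy, raises the barrier, counted from the reactant at its lowest located minimum, by 2.3 kcal/mol. Going from the gas phase to the SMD (solvation model based on density) continuum model of toluene at B3LYP-D3(BJ)/def2-SVP, in electronic energy, raises the barrier, counted from the reactant at its lowest located minimum, by 1.2 kcal/mol.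

B: How high is the climb itself?

A: On the geometries optimised at B3LYP-D3(BJ)/def2-SVP, the saddle point's and those of the minima on both sides, the barrier in enthalpy above the reactant at its lowest located minimum in the gas phase comes to 12.5 kcal/mol at B3LYP-D3(BJ)/def2-SVP, 20.1 kcal/mol at M06-2X/6-31G(d), 22.8 kcal/mol at ωB97X-D/6-311+G(d,p), 19.4 kcal/mol at ωB97X-D/def2-SVP and 26.9 kcal/mol at ωB97M-V/def2-TZVP. The blind forecast of 22.0 kcal/mol for the barrier in enthalpy above the reactant at its lowest located minimum at ωB97M-V/def2-TZVP//B3LYP-D3(BJ)/def2-SVP in the gas phase came out 4.9 kcal/mol too low.

B: Which distances belong to the top of that climb?

A: The bond being broken begins with C6-S7 measuring 1.87 Å at the reactant end of the path; the path then reaches C6-S7 measuring 2.50 Å at the transition state. The forecast of 2.40 Å for C6-S7 came out 0.10 Å too short, which counts as a hit. The forming bond ends with C9-O4 measuring 1.44 Å at the product end of the path; the path passes through C9-O4 measuring 2.10 Å at the transition state. The forecast of 2.02 Å for C9-O4 came out 0.08 Å too short, which counts as a hit.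

B: What do bond orders and charges add?

A: The bond orders are of Wiberg's kind, in the IAO basis and the charges are IAO charges, at B3LYP-D3(BJ)/def2-SVP. The two bonds named in the drawing come to C6-S7 with a bond order of 0.34 at the transition state and C9-O4 with a bond order of 0.35. Around the ring stand C5-C6 with a bond order of 1.44, C9-C5 with a bond order of 1.46 and S7-O4 with a bond order of 1.16. The sulfur charge runs from 1.04 e on S7 at the reactant end of the path to 0.66 e on S7 at the transition state. Its oxygen neighbour carries -0.87 e on O4 at the reactant end of the path, then -0.69 e on O4 at the transition state. One carbon end of the ring carries -0.38 e on C6 at the reactant end of the path, then -0.28 e on C6 at the transition state. The other carbon end carries -0.29 e on C9 at the reactant end of the path, then -0.17 e on C9 at the transition state.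

B: How many stages does the path have, and which bond moves first?

A: The path runs in one stage, and along the path C6-S7 changes before C9-O4.

B: How far has each bond come at the top?

A: C6-S7 has covered 59% of the way to its product bond order at the transition state, and C9-O4 has covered 36% of the way to its product bond order. The two forming and breaking bonds have made 47% of their change in bond order on average, with a synchronicity of 0.76 at the transition state.

B: Where does that put the transition state?

A: The blind forecast that the transition state would be late does not hold: the transition state is central.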